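Read as drawn, the pyrone `O=c1o[cH:4][cH:9][cH:5][c:3]1C(F)(F)F` carries a trifluoromethyl group on C3, a reacting atom, with the lactone carbonyl bound to that same carbon. C4, the other reacting ring atom, bears hydrogen and is bound to the ring oxygen. Two partners meet this ring: `[CH:1]#[C:6]C(F)(F)F`, with a trifluoromethyl group on C6, and `[CH:6]#[CH:1]`, with hydrogen on C6. C1 carries hydrogen in both. The trifluoromethyl member, drawn in full, is `O=c1o[cH:4][cH:9][cH:5][c:3]1C(F)(F)F.FC(F)(F)[C:6]#[CH:1]>>O=C1O[C@@H:4]2[CH:9]=[CH:5][C@@:3]1(C(F)(F)F)[C:6](C(F)(F)F)=[CH:1]2`. In both members C3-C6 forms and C4-C1 forms. The product is drawn with C6-C1 and C5-C9 as double bonds, in a bicyclic lactone with C3 and C4 at the bridgeheads. The one change therefore stands on C6, an atom that gains a bond, and that new bond runs to C3, the carbon already bearing a trifluoromethyl group.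

From the structures the forecaster reasoned that the pyrone would be an electron-poor diene. The forecaster expected a trifluoromethyl group on C6 to pull down the alkyne's filled orbital and to shrink the favourable orbital overlap. The forecaster also expected the two trifluoromethyl groups to approach each other across the forming bond. With hydrogen on C6 that approach would be absent. The forecaster concluded that the trifluoromethyl member would have the higher barrier by a moderate margin.

What follows is electronic energy at ωB97M-V/def2-TZVP on geometries from B3LYP-D3(BJ)/def2-SVP in the gas phase wherever nothing else is named, with each barrier counted from the separated molecules. The blind forecast that the hydrogen member would have the lower barrier holds: the barrier in electronic energy above the separated molecules at ωB97M-V/def2-TZVP//B3LYP-D3(BJ)/def2-SVP in the gas phase for the trifluoromethyl member, 24.4 kcal/mol, is higher than that for the hydrogen member, 22.2 kcal/mol. On the size of the gap, the blind forecast of 3.0 kcal/mol for the gap by which the hydrogen member would lie below the other, both barriers taken in electronic energy above the separated molecules at ωB97M-V/def2-TZVP//B3LYP-D3(BJ)/def2-SVP in the gas phase, came out 0.8 kcal/mol too large, which counts as a hit. Stated from one member to the other, the barrier in electronic energy above the separated molecules at ωB97M-V/def2-TZVP//B3LYP-D3(BJ)/def2-SVP in the gas phase of the trifluoromethyl member lies 2.2 kcal/mol above that of the hydrogen member.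

The bond to examine at the transition states is C3-C6, with the changed group on one of its ends. C3-C6 at the transition state of the hydrogen member, 2.30 Å, is shorter than that bond at the transition state of the trifluoromethyl member, 2.42 Å. Each member's two forming bonds can then be set side by side: C4-C1 at the transition state of the hydrogen member, 2.14 Å, is shorter than C3-C6, 2.30 Å, and C3-C6 at the transition state of the trifluoromethyl member, 2.42 Å, is longer than C4-C1, 2.11 Å. For the progress of these bonds a definition is needed: by bond order is meant the Wiberg bond order in the IAO basis, at B3LYP-D3(BJ)/def2-SVP. On that measure, the two members are about the same in the share of its change in bond order that C3-C6 has made and the share of its change in bond order that C4-C1 has made, all at the transition state. As for the position of the saddle point on the path, the transition state is early in both members. At the far end of the step, the reaction energy in electronic energy between the separate, relaxed molecules of the two sides at ωB97M-V/def2-TZVP//B3LYP-D3(BJ)/def2-SVP in the gas phase for the hydrogen member, -40.6 kcal/mol, and that for the trifluoromethyl member, -40.9 kcal/mol, are about the same. The method used for the geometries supplies a second pair of energies: the barrier in electronic energy above the separated molecules at B3LYP-D3(BJ)/def2-SVP in the gas phase for the hydrogen member, 17.9 kcal/mol, is lower than that for the trifluoromethyl member, 19.2 kcal/mol.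

Does the C3-C6 distance at the transition state go with the barrier in this pair?

In this pair the lower barrier in electronic energy above the separated molecules at ωB97M-V/def2-TZVP//B3LYP-D3(BJ)/def2-SVP in the gas phase goes with the shorter C3-C6 distance at the transition state.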